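Start with the drawing. The azide `COC(=O)[N:5]=[N+:4]=[N-:2]` carries a methoxycarbonyl group on N5, at one end of the nitrogen chain N5, N4, N2; the other end, N2, bears no substituent. The alkene `C[C:9](C)=[CH2:8]` has two methyl groups on C9, and its other carbon, C8, is a methylene end. The product as drawn is `COC(=O)[N:5]1[N:4]=[N:2][C:9](C)(C)[CH2:8]1`.

As drawn, from left to right, this step is a 1,3-dipolar cycloaddition of an azide to an alkene.

Which bonds must change? Read from the drawing, N5-C8 forms and N2-C9 forms, so the methylene end comes to stand on the nitrogen with the methoxycarbonyl group, and the carbon with the two methyl groups on the bare nitrogen. A five-membered ring closes in the product, made of N5, N4, N2, C9 and C8. N5-N4 drops to a single bond, and C8-C9 drops to a single bond.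

What does the calculation find between the two sides? A saddle point, at which the reacting atoms form a ring of five atoms. The saddle point and the minima on both sides were optimised at B3LYP-D3(BJ)/def2-SVP in the gas phase, and every other level here is a single point on those structures. Two questions stay open: how high is the barrier at each level, and how far does each number stand from that of the geometry's own level?

Begin with the geometry's own level. Energies are given in electronic energy at B3LYP-D3(BJ)/def2-SVP in the gas phase and a barrier is counted from the separated molecules, unless something else is named. The calculation arrives at a barrier that comes to 14.8 kcal/mol above the separated molecules, in electronic energy at B3LYP-D3(BJ)/def2-SVP in the gas phase.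

What do the single points give? The first of them yields a barrier that comes to 19.9 kcal/mol above the separated molecules, in electronic energy at B3LYP/6-31G(d)//B3LYP-D3(BJ)/def2-SVP in the gas phase. Next stands a barrier that comes to 22.2 kcal/mol above the separated molecules, in electronic energy at ωB97M-V/def2-TZVP//B3LYP-D3(BJ)/def2-SVP in the gas phase. The third single point delivers a barrier that comes to 23.9 kcal/mol above the separated molecules, in electronic energy at ωB97X-D/def2-TZVP//B3LYP-D3(BJ)/def2-SVP in the gas phase.

And the energy of the whole step? The geometry's own level gives a reaction energy of -29.1 kcal/mol between the separate, relaxed molecules of the two sides, in electronic energy at B3LYP-D3(BJ)/def2-SVP in the gas phase. The first single point yields a reaction energy of -24.5 kcal/mol between the separate, relaxed molecules of the two sides, in electronic energy at B3LYP/6-31G(d)//B3LYP-D3(BJ)/def2-SVP in the gas phase. Next stands a reaction energy of -31.0 kcal/mol between the separate, relaxed molecules of the two sides, in electronic energy at ωB97M-V/def2-TZVP//B3LYP-D3(BJ)/def2-SVP in the gas phase. The third single point delivers a reaction energy of -28.5 kcal/mol between the separate, relaxed molecules of the two sides, in electronic energy at ωB97X-D/def2-TZVP//B3LYP-D3(BJ)/def2-SVP in the gas phase.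

How far does each barrier stand from the one at the geometry's own level? Taking the levels in the same order, from B3LYP-D3(BJ)/def2-SVP to B3LYP/6-31G(d)//B3LYP-D3(BJ)/def2-SVP the barrier, counted from the separated molecules, rises by 5.1 kcal/mol; both barriers are in electronic energy in the gas phase. For the next level, from B3LYP-D3(BJ)/def2-SVP to ωB97M-V/def2-TZVP//B3LYP-D3(BJ)/def2-SVP the barrier, counted from the separated molecules, rises by 7.4 kcal/mol; both barriers are in electronic energy in the gas phase. For the remaining level, from B3LYP-D3(BJ)/def2-SVP to ωB97X-D/def2-TZVP//B3LYP-D3(BJ)/def2-SVP the barrier, counted from the separated molecules, rises by 9.1 kcal/mol; both barriers are in electronic energy in the gas phase.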